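`O=c1o[cH:1][cH:8][cH:2][cH:7]1.C1CC1[CH:5]=[CH2:4]>>O=C1O[C@@H:1]2[CH:8]=[CH:2][C@H:7]1[C@@H:5](C1CC1)[CH2:4]2`

`O=c1o[cH:1][cH:8][cH:2][cH:7]1.CS[CH:5]=[CH2:4]>>CS[C@H:5]1[C@@H:7]2C(=O)O[C@@H:1]([CH:8]=[CH:2]2)[CH2:4]1`

As drawn, from left to right, either reaction is a Diels-Alder reaction of a 2-pyrone with an alkene.

One change separates the two drawings: the group on C5. In the cyclopropyl member C5 carries a cyclopropyl ring, joined through one of its carbons; in the methylthio member it carries a methylthio group, joined through sulfur. C5 is an alkene carbon and it gains a bond, so the changed group sits directly on a reacting atom. C4, its alkene partner, is a methylene end with no group. Everything else is shared. The other molecule in both is the pyrone, a six-membered ring of one oxygen and five carbons, with a carbonyl carbon next to the ring oxygen. C1 is bonded to that ring oxygen, C7 to the carbonyl carbon, and C8 and C2 lie between them. Two bonds form in each member, C7-C5 and C1-C4, and no bond breaks. C5-C4 drops to a single bond, as do C7-C2 and C8-C1, and C2-C8 rises to a double bond. Each product is a bridged bicyclic lactone. A new six-membered carbocycle carries one alkene, and the ester link spans it as a two-atom bridge. The changed group stays on C5, next to bridgehead C7.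

Gaps of 1.0 kcal/mol or less are left uncalled; every barrier below is computed at B3LYP-D3(BJ)/def2-SVP in the gas phase; the geometries come from B3LYP-D3(BJ)/def2-SVP for both kinds of energy, the harmonic frequencies from the same level; a barrier means, for both members, the height above the separated molecules; 298.15 K and 1 atm, ideal gas, are the conditions of the free energies; two freely moving molecules have become one body at the saddle point, which trades translation and rotation for vibration, and the free energy counts this trade where the electronic energy does not.

The cyclopropyl member comes to a barrier of 16.4 kcal/mol in electronic energy, the methylthio member to one of 12.8 kcal/mol; the methylthio member's is the lower by 3.6 kcal/mol.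

In free energy the calculation gives 31.0 kcal/mol for the cyclopropyl member and 27.7 kcal/mol for the methylthio member; the methylthio member's is the lower by 3.3 kcal/mol.

From electronic energy to free energy the cyclopropyl member's barrier moves by +14.6 kcal/mol and the methylthio member's by +14.9 kcal/mol; with its sign, as the methylthio member's barrier less the cyclopropyl member's, the gap reads -3.6 kcal/mol and then -3.3 kcal/mol: a move of 0.3 kcal/mol.

Over 178 counted pairs, made of 125 reactions of this class, a barrier's move has a median size of 15.0 kcal/mol, a gap's move one of 0.4 kcal/mol, and eight of ten gaps move by no more than 0.7 kcal/mol; 128 of the pairs have a gap that is called in electronic energy: in free energy the order is kept in 116 of these, turned round in 1 and too close to call in 11; this pair is one of those counted.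

Should a further pair of this class come up, the gap in electronic energy stands for the gap in free energy, give or take 0.7 kcal/mol in eight cases of ten; the barriers themselves move at least twice as far: 15.0 kcal/mol in the median against 0.4 kcal/mol; what is counted is what the change of the kind of energy does to a pair's gap, not the error of the harmonic treatment.

This pair's gap moves by 0.3 kcal/mol, within the allowance of 0.7 kcal/mol; and the order stands: the lower barrier is the methylthio member's in electronic energy and in free energy.

How often such an estimate holds was counted on some computed cases of the class; for further cases it may hold less often.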